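On seeing the structures, the forecaster thought of two small molecules that would join at both ends of a short chain of atoms. The step as drawn is `CC[C:8]#[N+:9][O-:3].COC(=O)[C:7](Cl)=[CH2:1]>>CC[C:8]1=[N:9][O:3][C@:7](Cl)(C(=O)OC)[CH2:1]1`. The step drawn here, read from left to right, is a 1,3-dipolar cycloaddition of a nitrile oxide to an alkene. Partner A is `CC[C:8]#[N+:9][O-:3]`, which bears O3, C8 and N9, and partner B is `[CH2:1]=[C:7](Cl)C(=O)OC`, which bears C1 and C7.

In the drawing, C8 carries the ethyl group and is triply bonded to N9, and N9 in turn bears O3. C7 carries the chlorine and the ester group and is doubly bonded to the methylene carbon C1. On the right of the arrow C8 is joined to C1 and O3 to C7, so a ring of five atoms closes. Two bonds form, C8-C1 and O3-C7, while C1-C7 drops to a single bond and C8-N9 drops to a double bond.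

Three questions would arise from these structures: how high the barrier would be, how long the two new bonds would be at the saddle point, and where that point would lie on the path. The forecaster reasoned that a chlorine and an ester group on the same carbon should leave the alkene strongly electron-poor. It reasoned that the alkene should then react mainly through the dipole donating into it. The forecaster expected that this would lower the barrier relative to a plain alkene. The forecaster expected C8-C1 to be the more advanced bond, since it would form between two atoms with good frontier coefficients. O3-C7 was expected to trail it, since C7 would be the substituted end. The forecaster concluded that both distances would stay far from their product values. It reasoned that the nitrile oxide would be only slightly bent, and that the transition state should therefore be early.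

The optimised geometry comes next, one forming bond at a time. At the carbon end, the optimised structure has a C8-C1 distance of 2.11 Å at the transition state. The forecast of 2.15 Å for C8-C1 came out 0.04 Å too long, which counts as a hit. Across the oxygen side of the ring, the computed structure shows an O3-C7 distance of 2.45 Å. The forecast of 2.50 Å for O3-C7 came out 0.05 Å too long, which counts as a hit. For scale, the calculation sets beside these a C8-C1 distance of 1.50 Å at the product end of the path and an O3-C7 distance of 1.40 Å.

How far have the bonds come in terms of bond order? By bond order is meant the Wiberg bond order in the IAO basis, by charge the IAO charge, at B3LYP-D3(BJ)/def2-SVP. On that measure the two new contacts have a bond order of 0.34 for C8-C1 at the transition state and a bond order of 0.17 for O3-C7. The three remaining bonds of the reacting ring stand at a bond order of 2.09 for C8-N9, a bond order of 1.56 for C1-C7 and a bond order of 1.42 for N9-O3. C8-C1 has covered 34% of the way to its product bond order, and O3-C7 has covered 16% of the way to its product bond order. Along the path O3-C7 lags behind C8-C1. The two forming bonds have made 25% of their change in bond order on average at the transition state. The blind forecast that the transition state would be early holds: the saddle point is early. Along the path the bonds change in one stage.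

Charge and orbitals add two further views of the step. For the charge between the partners, partner A has given up 0.05 e of charge at the transition state, and partner B has taken up 0.05 e of charge at the transition state. The orbitals of the separate molecules come down to a comparison of two gaps. The gap from the HOMO of partner B to the LUMO of partner A at B3LYP-D3(BJ)/def2-SVP, 7.9 eV, is larger than the gap from the HOMO of partner A to the LUMO of partner B at B3LYP-D3(BJ)/def2-SVP, 5.1 eV.

What remains is the energy. Barriers are counted from the separated molecules; unless something else is named they are given in electronic energy, in the gas phase, at ωB97M-V/def2-TZVP//B3LYP-D3(BJ)/def2-SVP. Bending each partner into its shape at the saddle point has a price, and the two prices differ. The electronic distortion energy of partner A at B3LYP-D3(BJ)/def2-SVP in the gas phase, 16.4 kcal/mol, is larger than that of partner B, 4.5 kcal/mol. The attraction between the bent partners comes in against those prices. The 16.4 kcal/mol of electronic energy to distort partner A, the 4.5 kcal/mol of electronic energy to distort partner B and the electronic interaction energy of -15.3 kcal/mol between them add up to the barrier of 5.6 kcal/mol in electronic energy above the separated molecules at B3LYP-D3(BJ)/def2-SVP in the gas phase. Over the whole step the calculation arrives at a reaction energy of -50.1 kcal/mol in electronic energy between the separate, relaxed molecules of the two sides at ωB97M-V/def2-TZVP//B3LYP-D3(BJ)/def2-SVP in the gas phase. Last comes the barrier itself, evaluated on the same geometries with several methods. With the saddle point and the minima on both sides kept as optimised at B3LYP-D3(BJ)/def2-SVP, the barrier in electronic energy above the separated molecules in the gas phase comes to 5.6 kcal/mol at B3LYP-D3(BJ)/def2-SVP, 10.1 kcal/mol at M06-2X/6-31G(d), 13.7 kcal/mol at M06-2X/def2-TZVP, 12.9 kcal/mol at ωB97X-D/def2-TZVP and 10.9 kcal/mol at ωB97M-V/def2-TZVP. The blind forecast of 13.0 kcal/mol for the barrier in electronic energy above the separated molecules at ωB97M-V/def2-TZVP//B3LYP-D3(BJ)/def2-SVP in the gas phase came out 2.1 kcal/mol too high.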